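`C[C:8]1=[C:7](C)[CH2:1][C:2](=[O:3])[CH2:5]1`

C1-C2 and C5-C2 have to be broken in this scheme: `C[C:8]1=[C:7](C)[CH2:1][C:2](=[O:3])[CH2:5]1>>C[C:8]([C:7](C)=[CH2:1])=[CH2:5].[C-:2]#[O+:3]`. Nothing has to be made between atoms that were apart. On the left stands one molecule, a five-membered ring: C2, C1, C7, C8, C5 in turn and back to C2. C2 is the ketone carbon, with O3 double-bonded to it. C1 and C5 are methylene groups, one on each side of C2. C7 and C8 are the alkene carbons, joined by the ring double bond. On the right stand two molecules: an open-chain diene with the four carbons C1, C7, C8 and C5 in a row, and carbon monoxide, made of C2 and O3, drawn with a triple bond and formal charges, minus on C2 and plus on O3.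

The step drawn here, read from left to right, is a cheletropic loss of carbon monoxide from a cyclic ketone to a diene.

Now the changes, bond by bond. C1-C2 breaks. C5-C2 breaks. Those are the two ring bonds at the ketone carbon; once they are gone, C2 has no carbon neighbour, so the ring is open and C2 leaves with O3 as a separate molecule. C1-C7 rises to a double bond, and C8-C5 rises to a double bond. C7-C8 drops to a single bond: the ring double bond of the ketone becomes the central single bond of the diene. C2-O3 goes from the double bond of the ketone to the triple bond of carbon monoxide. My count for later: two bonds break, none forms between atoms that were apart, and the other four change order.

What sits at the reacting atoms, as drawn: C7 and C8 each bear one methyl group, and these stay put, so in the diene they stand on the two inner carbons of the chain. C1 and C5 carry two hydrogens each and no other substituent, and they end up as the two methylene ends of the diene. C2 carries O3 and nothing else beyond its two ring bonds. The drawing is symmetric: C1 mirrors C5 and C7 mirrors C8, so C1-C2 and C5-C2 are the same kind of bond, and so are C1-C7 and C8-C5.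

How far have C1-C2 and C5-C2 come at the saddle point?

At B3LYP-D3(BJ)/def2-SVP in the gas phase: electronic energies, counted from the minimum at the reactant end of the path; a bond's progress is the share made of its change in Wiberg bond order between the path's two ends. 56.3 kcal/mol up to the saddle point, +31.3 kcal/mol from end to end of the path. At the saddle point C1-C2 measures 2.10 Å (bond order 0.42) and C5-C2 measures 2.10 Å (bond order 0.42). At the saddle point the two breaking bonds have come 57% of their way on the mean; its class, 333 steps computed alike, has a median of 58%, with eight of ten from 56% to 60%: this step lies at the lower edge of that span, within a point of its end. Of these steps the half with a reaction energy of +28.4 kcal/mol or under has its saddle points at a median of 57%, the other half at 58%: within a point of each other: in this class the two halves do not part; this step is of the more uphill half. Beside two other classes computed alike, from the most downhill on, each with its median reaction energy and the median of how far the bonds have come at its saddle points: 410 steps of the kind a 1,3-dipolar cycloaddition of a nitrile sulfide to an alkene: -33.6 kcal/mol, 27%; 45 steps of the kind a 1,3-dipolar cycloaddition of an azimine to an alkene: -26.9 kcal/mol, 39%; this step's own class, 333 steps: +28.4 kcal/mol, 58%. On a next step of this step's class allow for 2 points to either side of the class's median: eight of ten or more of its steps lie within that. On the same geometries the more reliable ωB97M-V/def2-TZVP gives this step a reaction energy of +26.3 kcal/mol. At ωB97M-V/def2-TZVP the median reaction energy for this step's class would be about +24 kcal/mol in place of +28.4 kcal/mol. At ωB97M-V/def2-TZVP the median reaction energy for the 1,3-dipolar cycloaddition of a nitrile sulfide to an alkene would be about -44 kcal/mol in place of -33.6 kcal/mol.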